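`C[CH2:4]CC(O)[C:1](N)=[O:3]`

Two sites of one open chain carry the reacting atoms. C1 is the carbonyl carbon of a primary amide: it bears O3 by a double bond, an amino group, and the chain carbon that holds a hydroxyl group and one hydrogen. C4 is a methylene carbon that bears the terminal methyl group, and H4 is one of its two hydrogens. A second methylene group links C4 to the hydroxyl-bearing carbon, and the chain between C1 and C4 holds two carbon atoms. The step is drawn as `C[CH2:4]CC(O)[C:1](N)=[O:3]>>C[CH:4]1CC(O)[C:1]1(N)[OH:3]`. The steps of its class are taken from two public data sets and computed anew: those in which the same pattern of bonds between the same elements forms, breaks and changes in order.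

The reactant is a hydroxy amide with an unbranched chain of five carbon atoms, and both species are neutral, with no formal charge drawn on any atom. Two bonds form, C4-C1 and O3-H4, and one breaks, C4-H4. C1-O3 drops to a single bond. H4 leaves C4 and ends on the carbonyl oxygen O3, in the same step in which C4 becomes bonded to C1. At the saddle point the reacting atoms C4, H4, O3 and C1 form a ring of four atoms. The amino group, the hydroxyl group of the reactant and the methyl group stay bonded as drawn.

The product holds a saturated four-membered carbon ring. The new C4-C1 bond closes it, and the ring also takes in the second methylene group and the hydroxyl-bearing carbon of the chain. C1 now bears the amino group and a new hydroxyl group, made up of O3 and the former H4, and C4 bears the methyl group and one hydrogen.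

Both barriers are electronic energies in the gas phase, counted from the minimum at the reactant end of the path, on geometries from B3LYP-D3(BJ)/def2-SVP. From B3LYP/def2-SVP to B3LYP-D3(BJ)/def2-SVP this step's barrier goes from 84.6 kcal/mol to 83.6 kcal/mol: by -1.0 kcal/mol. Its class, 95 steps computed alike, has a median of -0.5 kcal/mol for that change, with eight of ten from -1.4 kcal/mol to 0.0 kcal/mol: this step lies inside that span. The class's median move, -0.5 kcal/mol, is small: what counts on a next step of this class computed alike is the allowance: the barrier at B3LYP/def2-SVP with the median added came within 0.9 kcal/mol of the barrier at B3LYP-D3(BJ)/def2-SVP in eight of ten or more of these steps. This step's own sum, 84.1 kcal/mol, misses its barrier at B3LYP-D3(BJ)/def2-SVP by 0.5 kcal/mol: within the allowance; taken as it is, the barrier at B3LYP/def2-SVP misses that at B3LYP-D3(BJ)/def2-SVP by 1.0 kcal/mol; this step is itself among the 95 steps counted.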